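`N#CC1=CC(=O)[CH:10]=[CH:8]C1=O.C[C:1](=[O:3])[O:6][OH:9]>>N#CC1=CC(=O)[C@H:10]2[C@@H:8](C1=O)[O:9]2.C[C:1]([OH:3])=[O:6]`

`N#CC1=CC(=O)[CH:10]=[CH:8]C1=O.FC(F)(F)[C:1](=[O:3])[O:6][OH:9]>>N#CC1=CC(=O)[C@H:10]2[C@@H:8](C1=O)[O:9]2.FC(F)(F)[C:1]([OH:3])=[O:6]`

Each of the two reactions drawn here, read from left to right, is an epoxidation of an alkene by a peracid (the Prilezhaev reaction).

The single change between the two structures is the group on C1 of the peracid: a methyl group in the methyl member, where the peracid is peracetic acid, and a trifluoromethyl group in the trifluoromethyl member, where it is trifluoroperacetic acid. C1 carries a carbonyl oxygen, O3, and a second oxygen, O6, and O6 is bonded to the hydroxyl oxygen O9, which bears H9. The alkene partner is the same in both members: a benzoquinone, a six-membered ring with two carbonyl groups opposite each other and a cyano group on one ring carbon. Its reacting double bond is C10-C8, the ring double bond whose carbons carry hydrogen atoms, and each of these two carbons is bonded to one ring carbonyl. In both members O9 comes to bridge C10 and C8: C10-O9 and C8-O9 form, O9-O6 breaks, and C10-C8 drops to a single bond. H9 changes oxygen: O9-H9 breaks and H9-O3 forms. C1-O3 drops to a single bond and O6-C1 rises to a double bond. The changed group thus sits on C1, an atom that keeps its three neighbours while its two bonds to oxygen change order. The products are an epoxide, in which C10, C8 and O9 make a three-membered ring fused to the six-membered ring, and a carboxylic acid: acetic acid in the methyl member, trifluoroacetic acid in the trifluoromethyl member.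

Both kinds of energy are asked on one set of geometries, optimised at B3LYP-D3(BJ)/def2-SVP, with the harmonic frequencies from there; all barriers here come from one level, B3LYP-D3(BJ)/def2-SVP, in the gas phase; no lower barrier is named where the two lie within 1.0 kcal/mol; either member's barrier starts from the separated molecules; the free energies are for 298.15 K, each molecule taken as an ideal gas at 1 atm; from two separated molecules a barrier in free energy also counts the free motion that is lost when the two move as one at the saddle point, which the electronic energy leaves out.

The barriers in electronic energy are 18.1 kcal/mol for the methyl member and 14.9 kcal/mol for the trifluoromethyl member; the trifluoromethyl member's is the lower by 3.2 kcal/mol.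

For the methyl member the barrier in free energy is 27.5 kcal/mol, for the trifluoromethyl member it is 25.8 kcal/mol; the trifluoromethyl member's is the lower by 1.7 kcal/mol.

With the change of the kind of energy the methyl member's barrier moves by +9.4 kcal/mol and the trifluoromethyl member's by +10.9 kcal/mol; the trifluoromethyl member's barrier less the methyl member's makes a gap of -3.2 kcal/mol before the change and of -1.7 kcal/mol after, a move of 1.5 kcal/mol.

With 551 pairs of 404 reactions of this class counted, 10.9 kcal/mol is the median size of a barrier's move and 0.3 kcal/mol that of a gap's; eight of ten gaps move by 0.8 kcal/mol or less; 390 of the pairs have a gap that is called in electronic energy: in free energy the order is kept in 361 of these, turned round in none and too close to call in 29; this pair is one of those counted.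

If a further pair of this class is in question, the estimate of the gap in free energy is the gap in electronic energy, to within 0.8 kcal/mol in eight cases of ten; a barrier by itself moves by 10.9 kcal/mol in the median, at least twice as far as a gap (0.3 kcal/mol); these numbers are on the change of the kind of energy alone, not on how true the harmonic treatment is.

For this pair the gap's move is 1.5 kcal/mol: beyond the 0.8 kcal/mol of eight in ten; the trifluoromethyl member has the lower barrier in electronic energy and in free energy alike: the order holds.

How often such an estimate holds was counted on some computed cases of the class; for further cases it may hold less often.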